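Start with the groups on the reacting atoms, as you can read them off the drawing: `C[Si](C)(C)[C@@H:4]1[C:8](=O)[CH:7]=[C:6]1C1OCCO1>>C[Si](C)(C)/[CH:4]=[C:6](\C1OCCO1)[CH:7]=[C:8]=O`. The step drawn here, read from left to right, is an electrocyclic ring opening of a cyclobutenone to a vinylketene. What sits at C4? A trimethylsilyl group, attached through silicon, and one hydrogen, and C4 is the one stereocentre of the ring as drawn. What sits at C6, its neighbour? A dioxolane ring, attached through the carbon that stands between that ring's two oxygens; C6 bears no hydrogen. C7 bears one hydrogen. C8 is the carbonyl carbon and bears its oxygen by a double bond. The reactant, `C[Si](C)(C)[C@@H:4]1[C:8](=O)[CH:7]=[C:6]1C1OCCO1`, therefore has a four-membered ring of C4, C8, C7 and C6, and the dioxolane, with its two oxygens and three carbons, is a five-membered ring hanging from it. Inside the four-membered ring you find one carbon-carbon double bond, between C6 and C7, and the carbonyl carbon is bonded to C4 on one side and to C7 on the other.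

Which bonds change? C8-C4 breaks, and that is the one bond lost; no bond forms between atoms that were apart. C8-C7 rises to a double bond. C6-C4 rises to a double bond. C7-C6 drops to a single bond. And what is new in the product, `C[Si](C)(C)/[CH:4]=[C:6](/[CH:7]=[C:8]=O)C1OCCO1`? The ring of four is gone and an open chain stands in its place: C8 now bears its oxygen and C7 by two double bonds, and C4, at the far end, bears the trimethylsilyl group and its hydrogen and is double-bonded to C6, the carbon with the dioxolane ring.

On geometries from B3LYP-D3(BJ)/def2-SVP throughout: electronic energies in the gas phase, with barriers from the reactant at its lowest located minimum. 26.0 kcal/mol at B3LYP/def2-SVP, 25.8 kcal/mol at B3LYP-D3(BJ)/def2-SVP: this step's barrier moves by -0.2 kcal/mol between the two. Over 578 steps of the class, computed alike, that change has a median of -0.5 kcal/mol; its middle eight tenths run from -1.3 kcal/mol to +0.1 kcal/mol: this step lies inside that span. The class's median move, -0.5 kcal/mol, is small: what counts on a next step of this class computed alike is the allowance: the barrier at B3LYP/def2-SVP with the median added came within 0.8 kcal/mol of the barrier at B3LYP-D3(BJ)/def2-SVP in eight of ten or more of these steps. For this step the sum is 25.5 kcal/mol and the barrier at B3LYP-D3(BJ)/def2-SVP 25.8 kcal/mol: 0.3 kcal/mol apart, within the allowance.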